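Before any number, the drawing: `s1c(c(cc1)-n1c(ccc1C)C)[C@]([O-:4])(OCC(F)(F)F)[NH+:9]1CCCC1.[nH:6]1cccc[c:1]1=[O:3]>>O([C@]([N:9]1CCCC1)(c1sccc1-n1c(ccc1C)C)[OH:4])CC(F)(F)F.c1c[n:6][c:1]([OH:3])cc1`. On the left, one tetrahedral carbon bears O4, N9, a trifluoroethoxy group and a thiophene ring. O4 carries a formal negative charge. N9 carries a formal positive charge, belongs to a saturated ring and holds H9. In the pyridone, N6 holds H6, and its neighbour C1 carries O3 through a double bond. So the two partners each offer one hydrogen on nitrogen and one oxygen with a free place for a hydrogen.

What has to change? Two bonds form, O4-H6 and H9-O3, and two break, N9-H9 and N6-H6. On the right, N9 has lost its formal charge, O4 bears the former H6, and O3-C1 turns into a single bond. In kind, the step is a proton relay via 2-pyridone that turns a zwitterionic tetrahedral adduct into the neutral one.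

That drawing leaves several matters open. Where do H6 and H9 stand at the saddle point: between their old and new partners, or close to one of them? Do the two hydrogens stand alike? And what does the whole change cost?

The distances need a baseline, so take the two bonds that break as they appear in the reactant, which has N9-H9 measuring 1.05 Å at the start of the path and an N6-H6 distance of 1.05 Å at the path's reactant end. The saddle point shows O4-H6 at 1.15 Å and H9-O3 at 1.48 Å and N9-H9 at 1.10 Å and N6-H6 at 1.34 Å at the saddle. On the far side, the product has O4-H6 of length 0.99 Å at the product end and an H9-O3 distance of 1.00 Å at the product end.

Distances between different pairs of atoms are one measure, and a sceptic wants a second. One caution on the next numbers: GFN2-xTB gave the Wiberg bond orders. How much bonding does H6 share out at the transition state? The calculation returns N6-H6 with a bond order of 0.38 in the transition state, beside O4-H6 with a bond order of 0.49. And H9? Its two partners appear with N9-H9 with a bond order of 0.69, beside H9-O3 with a bond order of 0.20.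

One bond remains to examine, the carbon-oxygen bond of the pyridone, drawn double on the left and single on the right. What is its state between the two? The optimised structure has O3-C1 with a bond order of 1.37.

Only now can the energy be asked for, and its origin has to be clear. The neural network potential OrbMol v2 gave both geometries and energies. Barriers start from the path's first minimum, in gas-phase electronic energy, unless said otherwise; at the reactant end the molecules lie together as one complex. How high is the saddle point? The step has a barrier that comes to 4.4 kcal/mol. And how do the two sides compare? The calculation closes the account with a reaction energy of -2.4 kcal/mol between the minima at either end, with the products still together as one complex. The path was followed from one initial conformer. The potential was built to copy ωB97M-V with def2-TZVPD. To agree with DFT on steps of this kind, the energy of the saddle point was lowered by three tenths of a kcal/mol.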